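Notes to self: one step, several levels, starting from the drawing.

`Cc1cc[c:7]([O:1]/[CH:9]=[N:8]/c2ccccc2)cc1>>Cc1cc[c:7]([N:8](c2ccccc2)[CH:9]=[O:1])cc1`

On the left, C7 is a carbon of a benzene ring with a methyl group para to it, and C7 carries O1. O1 is bonded to C9, which bears one hydrogen and a double bond to N8. N8 carries an unsubstituted phenyl group. So the methyl-bearing ring stands on oxygen and the phenyl group stands on nitrogen, at the two ends of a short chain. On the right, N8 carries both rings as well as C9, and C9 is a formyl carbon with O1 as its oxygen.

Bond bookkeeping: C7-N8 forms and C7-O1 breaks. O1-C9 rises to a double bond, and C9-N8 drops to a single bond. So C7 trades O1 for N8 as its partner, while the phenyl group stays on N8 and the hydrogen stays on C9.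

As drawn, from left to right, this step is a Chapman rearrangement.

The saddle point and the minima on both sides were optimised at B3LYP-D3(BJ)/def2-SVP. Every other level below is a single point on those optimised structures. Two things are open for me here. How high is the saddle point above the reactant, and what energy separates the two sides? And how far do those two numbers differ from level to level?

Energies are given in electronic energy at B3LYP-D3(BJ)/def2-SVP in the gas phase, unless something else is named, and a barrier is counted from the reactant at its lowest located minimum.

For this step the calculation arrives at a barrier in electronic energy above the reactant at its lowest located minimum at B3LYP-D3(BJ)/def2-SVP in the gas phase that comes to 45.3 kcal/mol. For the overall change there is a reaction energy in electronic energy between the separate, relaxed molecules of the two sides at B3LYP-D3(BJ)/def2-SVP in the gas phase that comes to -18.0 kcal/mol.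

Basis set next, with the functional kept. Here the saddle point stands at a barrier in electronic energy above the reactant at its lowest located minimum at B3LYP-D3(BJ)/def2-TZVP//B3LYP-D3(BJ)/def2-SVP in the gas phase that comes to 43.4 kcal/mol. Going from B3LYP-D3(BJ)/def2-SVP to B3LYP-D3(BJ)/def2-TZVP//B3LYP-D3(BJ)/def2-SVP, in electronic energy in the gas phase, lowers the barrier, counted from the reactant at its lowest located minimum, by 1.8 kcal/mol. The two sides are separated by a reaction energy in electronic energy between the separate, relaxed molecules of the two sides at B3LYP-D3(BJ)/def2-TZVP//B3LYP-D3(BJ)/def2-SVP in the gas phase that comes to -17.9 kcal/mol.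

Now a change of functional alone, with the basis set kept. What happens at the saddle point? The computed value is a barrier in electronic energy above the reactant at its lowest located minimum at PBE0-D3(BJ)/def2-SVP//B3LYP-D3(BJ)/def2-SVP in the gas phase that comes to 45.6 kcal/mol. Going from B3LYP-D3(BJ)/def2-SVP to PBE0-D3(BJ)/def2-SVP//B3LYP-D3(BJ)/def2-SVP, in electronic energy in the gas phase, moves the barrier, counted from the reactant at its lowest located minimum, by 0.3 kcal/mol, which counts as about the same. For the two ends of the reaction, I note a reaction energy in electronic energy between the separate, relaxed molecules of the two sides at PBE0-D3(BJ)/def2-SVP//B3LYP-D3(BJ)/def2-SVP in the gas phase that comes to -18.9 kcal/mol.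

Two levels remain, and each differs from the geometry's own level in both functional and basis set. Taking them in turn, the first has a barrier in electronic energy above the reactant at its lowest located minimum at M06-2X/6-311+G(d,p)//B3LYP-D3(BJ)/def2-SVP in the gas phase that comes to 48.8 kcal/mol. Going from B3LYP-D3(BJ)/def2-SVP to M06-2X/6-311+G(d,p)//B3LYP-D3(BJ)/def2-SVP, in electronic energy in the gas phase, raises the barrier, counted from the reactant at its lowest located minimum, by 3.6 kcal/mol. Its entry for the two sides is a reaction energy in electronic energy between the separate, relaxed molecules of the two sides at M06-2X/6-311+G(d,p)//B3LYP-D3(BJ)/def2-SVP in the gas phase that comes to -17.8 kcal/mol.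

Last one on my list. The saddle point now comes with a barrier in electronic energy above the reactant at its lowest located minimum at ωB97M-V/def2-TZVP//B3LYP-D3(BJ)/def2-SVP in the gas phase that comes to 45.8 kcal/mol, and the two sides with a reaction energy in electronic energy between the separate, relaxed molecules of the two sides at ωB97M-V/def2-TZVP//B3LYP-D3(BJ)/def2-SVP in the gas phase that comes to -18.0 kcal/mol. Going from B3LYP-D3(BJ)/def2-SVP to ωB97M-V/def2-TZVP//B3LYP-D3(BJ)/def2-SVP, in electronic energy in the gas phase, moves the barrier, counted from the reactant at its lowest located minimum, by 0.6 kcal/mol, which counts as about the same.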